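For the step `Cc1cccc(C)c1NC(=O)[C@@H]1CCC[N@H+:5]1[C@@:10](C)(Oc1ccccc1)[O-:7].[nH:2]1cccc[c:11]1=[O:9]>>Cc1cccc(C)c1NC([C@@H]1CCC[N:5]1[C@:10](C)([OH:7])Oc1ccccc1)=O.[n:2]1[c:11](cccc1)[OH:9]`, how high is the barrier and how long are the changing bonds at the saddle point?

The forecaster saw the structures, the bonds that change, the level and the medium; it saw no number of the calculation. The drawing offers the following. In the substrate, N5 sits in a five-membered ring, carries H5 and bears a positive charge. O7 bears a negative charge. Both atoms are bonded to C10, which also carries a methyl group and a phenoxy group. The pyridone carries H2 on N2, and O9 is doubly bonded to C11. As drawn, O7-H2 and H5-O9 form, while N5-H5 and N2-H2 break. In the products, O7 bears the former H2 and O9 bears the former H5, and neither N5 nor N2 carries a hydrogen. The step is a proton relay by way of 2-pyridone that turns a zwitterionic tetrahedral adduct into the neutral form.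

The forecaster reasoned that a charge-separated adduct would be very high in energy in the gas phase. It reasoned that O7 would be an extremely strong base. The forecaster thought that the proton on N5 would be unusually acidic. It reasoned that neutralising both charges would release a great deal of energy. The forecaster concluded that such a strongly downhill step should have a low barrier. The forecaster judged that the partners would need little reorganisation. The ring formed by the relay should add a small cost. Zero-point and thermal corrections were thought to erase much of a shallow proton-transfer barrier. The forecaster expected the relay to be concerted but asynchronous. H2 should be largely on O7 in the transition state. O7-H2 should be only slightly longer than a normal hydroxyl bond. The forecaster reasoned that negative charge would build on the pyridone. This charge should then pull H5 from N5. The forecaster thought that the transfer of H5 would govern the saddle point. N5-H5 should be stretched well past its normal length but remain unbroken.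

The source of both geometries and energies is the neural network potential OrbMol v2. For the energies, numbers mean gas-phase free energy (298 K and 1 atm, low modes after Grimme), counted from the reactant-side minimum; at the start of the path the molecules lie together as one complex.

The step comes with a reaction energy that comes to -4.9 kcal/mol between the minima at either end, where the products lie together as one complex. As for the height of the saddle point, the computation returns a 1.6 kcal/mol barrier. The blind forecast of 3.0 kcal/mol for the barrier came out 1.4 kcal/mol too high. The start is one located arrangement of the partners, in one conformer, which need not be the lowest.

Now the geometry. The two bonds that break stand at N5-H5 at 1.05 Å at the start of the path and N2-H2 at 1.05 Å at the path's reactant end. The two bonds that form come to O7-H2 at 0.99 Å at the end of the path and H5-O9 at 0.99 Å at the product end.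

The Wiberg bond orders come from GFN2-xTB. The bonds that break carry an N5-H5 bond order of 0.64 in the transition structure and an N2-H2 bond order of 0.36. The bonds that form carry an O7-H2 bond order of 0.50 and an H5-O9 bond order of 0.24. The carbon-oxygen bonds on O7 and O9 show a C10-O7 bond order of 1.14 and an O9-C11 bond order of 1.38.

The lengths at the transition state complete the answer. On the ring nitrogen of the substrate, the optimised structure has N5-H5 of length 1.14 Å at the saddle. The forecast of 1.22 Å for N5-H5 lay 0.08 Å too long. N5-H5 in the transition structure, 1.14 Å, is shorter than N2-H2, 1.34 Å. Of the two bonds that form, H5-O9 in the transition structure, 1.42 Å, is longer than O7-H2, 1.16 Å. The blind guess of 1.15 Å for O7-H2 at the transition state proved 0.01 Å too short. The potential imitates ωB97M-V/def2-TZVPD. The energy of the saddle point was lowered by three tenths of a kcal/mol, a correction fitted to DFT on steps of this kind.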